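In `CC[C@:7]1(c2ccco2)[CH2:2][C:5](=O)[O:1]1>>CC[C:7](c1ccco1)=[O:1].O=[C:5]=[CH2:2]`, the bonds to be broken are C2-C7 and O1-C5, and the bonds that gain order are C2-C5 and C7-O1. The step drawn here, read from left to right, is a [2+2] cycloreversion of a beta-lactone to a ketene and a carbonyl compound. The reactant, `CC[C@:7]1(c2ccco2)[CH2:2][C:5](=O)[O:1]1`, contains a four-membered ring of C7, C2, C5 and O1, joined in that sequence. C5 is the carbonyl carbon of the lactone: it bears an exocyclic oxygen and is bonded to the ring oxygen O1 and to C2. C2 is a methylene carbon that links C5 to C7. C7 is a quaternary carbon with four different substituents: O1, C2, an ethyl group, and a furan ring attached through the carbon next to the furan oxygen. As drawn, C7 is therefore a stereocentre. Within the ring, C2-C7 and O1-C5 lie opposite each other and share no atom. The other two ring bonds, C2-C5 and C7-O1, also lie opposite each other. Cleavage of the first pair therefore divides the ring into two fragments of two ring atoms each. No hydrogen moves, and the ethyl group, the furan ring and the exocyclic oxygen keep their places on C7 and C5. One product is the ketone `CC[C:7](c1ccco1)=[O:1]`, in which C7-O1 is a double bond and C7 is no longer a stereocentre. The other is the ketene `O=[C:5]=[CH2:2]`, in which C2-C5 is a double bond and C2 is a terminal methylene carbon. The geometries come from B3LYP-D3(BJ)/def2-SVP; the barriers, electronic energies in the gas phase, count from the reactant at its lowest located minimum. The barrier of this step: 44.5 kcal/mol at B3LYP-D3(BJ)/def2-SVP; 42.2 kcal/mol at B3LYP-D3(BJ)/def2-TZVP; the move, -2.3 kcal/mol. That move has a median of -2.8 kcal/mol in its class (164 steps computed alike) and runs from -3.6 kcal/mol to -2.3 kcal/mol in eight of ten: this step lies at the upper edge of that span. For a next step of this class computed alike: add the class's median to the barrier at B3LYP-D3(BJ)/def2-SVP and allow for 0.8 kcal/mol: in eight of ten or more of these steps the sum lay that near the barrier at B3LYP-D3(BJ)/def2-TZVP. On this step itself 44.5 kcal/mol with the median added gives 41.7 kcal/mol, 0.5 kcal/mol from the 42.2 kcal/mol at B3LYP-D3(BJ)/def2-TZVP: within that allowance; with nothing added the two barriers lie 2.3 kcal/mol apart; this step is itself among the 164 steps counted. This step's barrier is better taken from ωB97M-V/def2-TZVP, which on the same geometries gives 53.0 kcal/mol.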